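`Fc1c(F)c(F)c(N=[C:4]=[N:5]c2c(F)c(F)c(F)c(F)c2F)c(F)c1F.[O:2]=[CH:1][OH:3]`

Bonds N5-H3, C4-O2 and O3-H3 are the ones to keep an eye on in `Fc1c(F)c(F)c(N=[C:4]=[N:5]c2c(F)c(F)c(F)c(F)c2F)c(F)c1F.[O:2]=[CH:1][OH:3]>>Fc1c(F)c(F)c(/N=[C:4](/[NH:5]c2c(F)c(F)c(F)c(F)c2F)[O:2][CH:1]=[O:3])c(F)c1F`. As drawn, from left to right, this step is an addition of a carboxylic acid to a carbodiimide over a ring of six, giving the O-acylisourea.

The left side holds two molecules. One is the carbodiimide, with C4 as its central carbon, double-bonded to N5 and to a second nitrogen that carries no label. Each of these two nitrogens bears a pentafluorophenyl ring, in which five fluorines occupy every ring carbon except the one bonded to nitrogen. The other molecule is formic acid: C1 carries one hydrogen, a double bond to O2 and a single bond to O3, and O3 carries H3. The right side holds one molecule, with every atom of the two partners in it.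

Two bonds are new on the product side. N5-H3 forms, and C4-O2 forms, using the oxygen that was the carbonyl oxygen of the acid. O3-H3 breaks, and H3 passes from the hydroxyl oxygen O3 to N5. The drawing also shifts bonds that are present on both sides: N5-C4 drops to a single bond, O2-C1 drops to a single bond, and C1-O3 rises to a double bond.

In the product, C4 has three neighbours: O2, N5 and the unlabelled nitrogen, which is double-bonded to it. N5 bears the former H3 and its pentafluorophenyl ring. O2 bridges C4 and C1, and C1 is a formyl carbon, with O3 as its carbonyl oxygen.

Electronic energies in the gas phase are used throughout; the two levels differ in how the energy is computed, not in the structures: the geometries are those of B3LYP-D3(BJ)/def2-SVP; reaction energies are differences between the separate, relaxed molecules of the two sides. At B3LYP/def2-SVP this step's reaction energy is -12.8 kcal/mol; at B3LYP-D3(BJ)/def2-SVP it is -18.4 kcal/mol; the shift is -5.6 kcal/mol. Within the class, over 71 counted steps, shifts run from -6.2 kcal/mol to -4.8 kcal/mol in eight cases of ten, with a median of -5.4 kcal/mol; among those counted, this step lies inside that span. With a further step of this class in hand, the estimate of the reaction energy at B3LYP-D3(BJ)/def2-SVP is the value at B3LYP/def2-SVP less 5.4 kcal/mol, with a margin of 0.8 kcal/mol, that span's farthest reach from its median; it is the shift's spread that the margin measures: how near either level comes to the true value is another matter. Applied to this step, the rule turns -12.8 kcal/mol into -18.2 kcal/mol (less 5.4 kcal/mol); at B3LYP-D3(BJ)/def2-SVP the calculation gives -18.4 kcal/mol; the difference, 0.2 kcal/mol, is inside the margin; the rule aside, 5.6 kcal/mol separates the value at B3LYP/def2-SVP from the value at B3LYP-D3(BJ)/def2-SVP.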